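Start with what is drawn. In `COC(=O)[C:6](C#N)=[N+:9]=[N-:5]` the carbon C6 carries a methyl ester group and a cyano group, and it is joined to N9, which bears a formal positive charge; the terminal N5 bears the negative one. In `C[C:8]#[C:4]CO` the triple bond C4-C8 has a methyl group on C8 and a hydroxymethyl group on C4. The product `COC(=O)[C@:6]1(C#N)[N:9]=[N:5][C:8](C)=[C:4]1CO` is a five-membered ring. C6-C4 forms and N5-C8 forms, while C6-N9 drops to a single bond and C4-C8 drops to a double bond.

How high is the saddle point? Before any number, what does that number count, and from where? The convention is this: unless something else is named, an energy here is an electronic energy at ωB97M-V/def2-TZVP on geometries from B3LYP-D3(BJ)/def2-SVP in the gas phase, and a barrier is counted from the separated molecules. On those terms the computed climb is a barrier in electronic energy above the separated molecules at ωB97M-V/def2-TZVP//B3LYP-D3(BJ)/def2-SVP in the gas phase that comes to 21.5 kcal/mol.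

Is that the only honest figure for this saddle point? Which kind of energy is meant has to be known. Zero-point energy is the vibrational energy that a molecule keeps even in its ground vibrational state. With that term included, the calculation arrives at a barrier in electronic energy with zero-point energy above the separated molecules at ωB97M-V/def2-TZVP//B3LYP-D3(BJ)/def2-SVP in the gas phase that comes to 22.3 kcal/mol. What does the thermal correction do? Next stands a barrier in enthalpy above the separated molecules at ωB97M-V/def2-TZVP//B3LYP-D3(BJ)/def2-SVP in the gas phase that comes to 21.9 kcal/mol. And the step to free energy? Here going from electronic energy to free energy (harmonic, 1 atm) at B3LYP-D3(BJ)/def2-SVP in the gas phase raises the barrier, counted from the separated molecules, by 14.5 kcal/mol. The resulting figure is a barrier in free energy (harmonic, 1 atm) above the separated molecules at ωB97M-V/def2-TZVP//B3LYP-D3(BJ)/def2-SVP in the gas phase that comes to 36.0 kcal/mol. Does the handling of the low modes matter? Treated the other way, the same saddle point shows a barrier in free energy (low modes after Grimme, 1 atm) above the separated molecules at ωB97M-V/def2-TZVP//B3LYP-D3(BJ)/def2-SVP in the gas phase that comes to 36.3 kcal/mol.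

What if the geometries are kept and only the level is changed? Side by side, on the geometries optimised at B3LYP-D3(BJ)/def2-SVP, the saddle point's and those of the minima on both sides, the barrier in electronic energy above the separated molecules in the gas phase comes to 15.5 kcal/mol at B3LYP-D3(BJ)/def2-SVP, 23.9 kcal/mol at M06-2X/def2-TZVP, 18.6 kcal/mol at PBE0-D3(BJ)/def2-TZVP, 21.8 kcal/mol at ωB97X-D/6-311+G(d,p) and 21.5 kcal/mol at ωB97M-V/def2-TZVP. Against the geometry's own level, set against B3LYP-D3(BJ)/def2-SVP, M06-2X/def2-TZVP//B3LYP-D3(BJ)/def2-SVP raises the barrier, counted from the separated molecules, by 8.4 kcal/mol, both in electronic energy in the gas phase. Likewise, set against B3LYP-D3(BJ)/def2-SVP, PBE0-D3(BJ)/def2-TZVP//B3LYP-D3(BJ)/def2-SVP raises the barrier, counted from the separated molecules, by 3.0 kcal/mol, both in electronic energy in the gas phase. For the third, set against B3LYP-D3(BJ)/def2-SVP, ωB97X-D/6-311+G(d,p)//B3LYP-D3(BJ)/def2-SVP raises the barrier, counted from the separated molecules, by 6.3 kcal/mol, both in electronic energy in the gas phase.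

One question on the kind of energy remains: which standard state? With the other one, the calculation yields a barrier in free energy (harmonic, 1 M) above the separated molecules at ωB97M-V/def2-TZVP//B3LYP-D3(BJ)/def2-SVP in the gas phase that comes to 34.1 kcal/mol.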